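`C[CH:3]=[N+:2]=[N-:1].CC[C:7](C)=[S:5]`

A methyl group and one hydrogen sit on the diazo carbon C3 of `C[CH:3]=[N+:2]=[N-:1]`, whose chain runs on through N2, with its formal positive charge, to the terminal N1, with its formal negative charge. A methyl and an ethyl group sit on C7 of `CC[C:7](C)=[S:5]`, and C7 is double-bonded to the sulfur S5. The product side is one neutral molecule, `CC[C@@:7]1(C)[N:1]=[N:2][C@H:3](C)[S:5]1`. The step drawn here, read from left to right, is a 1,3-dipolar cycloaddition of a diazo compound to a thiocarbonyl group. Two bonds are new on the product side: C3-S5 forms between the diazo carbon and the sulfur, and N1-C7 forms between the terminal nitrogen and the thiocarbonyl carbon. C3-N2 drops to a single bond, and S5-C7 drops to a single bond. The formal charges on N1 and N2 are gone. The product ring holds five atoms, with S5 linking C3 and C7 on one side and the two nitrogens linking them on the other. C3 and C7 are both drawn with a defined configuration. Each reaction energy is taken between the separate, relaxed molecules of the two sides; the geometries come from B3LYP-D3(BJ)/def2-SVP and stay the same at both levels; electronic energies in the gas phase are used throughout. From B3LYP/def2-SVP to B3LYP-D3(BJ)/def2-SVP this step's reaction energy goes from -25.6 kcal/mol to -33.5 kcal/mol: a shift of -7.9 kcal/mol. Among the 71 steps counted for this class, the median shift is -8.1 kcal/mol and eight of ten fall between -9.5 kcal/mol and -6.2 kcal/mol; this step is among those counted and lies inside that span. With a further step of this class in hand, take 8.1 kcal/mol off the value at B3LYP/def2-SVP, and the result estimates that step's reaction energy at B3LYP-D3(BJ)/def2-SVP, allowing 1.9 kcal/mol, that span's farthest reach from its median; the margin is on the shift between the two levels alone, not on how accurate either level is. This step by the rule: -25.6 kcal/mol less 8.1 kcal/mol comes to -33.7 kcal/mol; the calculation at B3LYP-D3(BJ)/def2-SVP has -33.5 kcal/mol; the difference, 0.2 kcal/mol, is inside the margin.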